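On the left of `F[C:9](/[CH:4]=[CH:2]\[CH:6]=[CH:5]/[CH3:7])=[CH:10]\Cl>>F/[C:9](=[CH:4]/[CH:2]=[CH:6]\[CH:5]=[CH2:7])[CH2:10]Cl`, C7 is a methyl carbon at one end of a chain of seven carbons, and C10 at the other end carries a chlorine, with a fluorine on its neighbour C9. Between them, C5, C6, C2 and C4 carry hydrogen alone. Comparing the two sides, H7 moves from one end of the chain to the other: H7-C7 breaks and H7-C10 forms. C7-C5, C6-C2 and C4-C9 rise to a double bond, while C5-C6, C2-C4 and C9-C10 drop to a single bond. The step drawn here, read from left to right, is a [1,7]-sigmatropic hydrogen shift.

The forecaster reasoned that the reactant had substituted double bonds throughout and that the product would end in a bare methylene at C7. It reasoned that C10 would leave conjugation as a saturated chloromethyl carbon. The forecaster concluded that these losses would make the step uphill. For the barrier, the forecaster pictured a helical transition state that would demand twisting of the conjugated system. It expected the halogenated carbon C10 to add an electronic cost.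

What follows is electronic energy at ωB97M-V/def2-TZVP on geometries from B3LYP-D3(BJ)/def2-SVP in the gas phase wherever nothing else is named, with each barrier counted from the reactant at its lowest located minimum. The calculation finds a barrier of 29.1 kcal/mol in electronic energy above the reactant at its lowest located minimum at ωB97M-V/def2-TZVP//B3LYP-D3(BJ)/def2-SVP in the gas phase. The blind forecast of 26.0 kcal/mol for the barrier in electronic energy above the reactant at its lowest located minimum at ωB97M-V/def2-TZVP//B3LYP-D3(BJ)/def2-SVP in the gas phase came out 3.1 kcal/mol too low.

That bare electronic value is the starting point for the other kinds of energy. Zero-point energy brings a barrier of 26.6 kcal/mol in electronic energy with zero-point energy above the reactant at its lowest located minimum at ωB97M-V/def2-TZVP//B3LYP-D3(BJ)/def2-SVP in the gas phase. The next kind of energy yields a barrier of 25.6 kcal/mol in enthalpy above the reactant at its lowest located minimum at ωB97M-V/def2-TZVP//B3LYP-D3(BJ)/def2-SVP in the gas phase. The harmonic treatment of free energy comes to a barrier of 28.5 kcal/mol in free energy (harmonic, 1 atm) above the reactant at its lowest located minimum at ωB97M-V/def2-TZVP//B3LYP-D3(BJ)/def2-SVP in the gas phase. The treatment of low modes after Grimme gives each vibration an entropy between that of a harmonic oscillator and that of a free rotor, closer to the rotor the softer the vibration, while zero-point energy and enthalpy stay harmonic. With that treatment the saddle point stands at a barrier of 27.8 kcal/mol in free energy (low modes after Grimme, 1 atm) above the reactant at its lowest located minimum at ωB97M-V/def2-TZVP//B3LYP-D3(BJ)/def2-SVP in the gas phase. The molar standard state then brings a barrier of 27.8 kcal/mol in free energy (low modes after Grimme, 1 M) above the reactant at its lowest located minimum at ωB97M-V/def2-TZVP//B3LYP-D3(BJ)/def2-SVP in the gas phase.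

The geometries can stay fixed while the method of the energy is exchanged. On these structures, the barrier in electronic energy above the reactant at its lowest located minimum in the gas phase, always with the saddle point and the minima on both sides as optimised at B3LYP-D3(BJ)/def2-SVP, comes to 24.0 kcal/mol at B3LYP-D3(BJ)/def2-SVP, 27.0 kcal/mol at M06-2X/6-311+G(d,p), 27.7 kcal/mol at M06-2X/6-31G(d), 25.6 kcal/mol at ωB97X-D/def2-SVP and 29.1 kcal/mol at ωB97M-V/def2-TZVP. The offsets from the geometry's own level come next. Set against B3LYP-D3(BJ)/def2-SVP, M06-2X/6-311+G(d,p)//B3LYP-D3(BJ)/def2-SVP raises the barrier, counted from the reactant at its lowest located minimum, by 3.0 kcal/mol, both in electronic energy in the gas phase. Likewise, set against B3LYP-D3(BJ)/def2-SVP, M06-2X/6-31G(d)//B3LYP-D3(BJ)/def2-SVP raises the barrier, counted from the reactant at its lowest located minimum, by 3.7 kcal/mol, both in electronic energy in the gas phase. In the same way, set against B3LYP-D3(BJ)/def2-SVP, ωB97X-D/def2-SVP//B3LYP-D3(BJ)/def2-SVP raises the barrier, counted from the reactant at its lowest located minimum, by 1.6 kcal/mol, both in electronic energy in the gas phase.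

Continuum solvent comes last. Going from the gas phase to a conductor-like polarizable continuum model of acetonitrile at B3LYP-D3(BJ)/def2-SVP, in electronic energy, moves the barrier, counted from the reactant at its lowest located minimum, by 0.3 kcal/mol, which counts as about the same, and going from the gas phase to the SMD (solvation model based on density) continuum model of acetonitrile at B3LYP-D3(BJ)/def2-SVP, in electronic energy, moves the barrier, counted from the reactant at its lowest located minimum, by 0.0 kcal/mol, which counts as about the same. The other solvent completes the series: going from the gas phase to a conductor-like polarizable continuum model of toluene at B3LYP-D3(BJ)/def2-SVP, in electronic energy, moves the barrier, counted from the reactant at its lowest located minimum, by 0.1 kcal/mol, which counts as about the same, and going from the gas phase to the SMD (solvation model based on density) continuum model of toluene at B3LYP-D3(BJ)/def2-SVP, in electronic energy, moves the barrier, counted from the reactant at its lowest located minimum, by 0.1 kcal/mol, which counts as about the same.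

The path ends with a reaction energy of 1.5 kcal/mol in electronic energy between the minima at the two ends of the path at ωB97M-V/def2-TZVP//B3LYP-D3(BJ)/def2-SVP in the gas phase. The geometry's own level gives a reaction energy of 2.4 kcal/mol in electronic energy between the minima at the two ends of the path at B3LYP-D3(BJ)/def2-SVP in the gas phase. The two sides stand at a reaction energy of -0.8 kcal/mol in electronic energy between the separate, relaxed molecules of the two sides at ωB97M-V/def2-TZVP//B3LYP-D3(BJ)/def2-SVP in the gas phase. The blind forecast of 4.0 kcal/mol for the reaction energy in electronic energy between the separate, relaxed molecules of the two sides at ωB97M-V/def2-TZVP//B3LYP-D3(BJ)/def2-SVP in the gas phase came out 4.8 kcal/mol too high.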